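`CO[B:8](OC)[CH2:9]/[CH:1]=[CH:3]/C.FC(F)[CH:5]=[O:6]`

We start with what sits on the reacting atoms as drawn. On one partner, B8 carries two methoxy groups and the methylene carbon C9. C9 is joined to C1, C1 is double-bonded to C3, and C3 bears a methyl group. On the other partner, C5 carries a hydrogen and the difluoromethyl group, and it is double-bonded to O6. Let us put the whole step on the board: `CO[B:8](OC)[CH2:9]/[CH:1]=[CH:3]/C.FC(F)[CH:5]=[O:6]>>CO[B:8](OC)[O:6][C@@H:5](C(F)F)[C@@H:3](C)[CH:1]=[CH2:9]`

Comparing the two sides, we see that C3-C5 forms, B8-O6 forms and C9-B8 breaks. C1-C9 rises to a double bond, C3-C1 drops to a single bond, and O6-C5 drops to a single bond.

As drawn, from left to right, this step is an allylboration of an aldehyde.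

The forecaster reasoned that the two methoxy groups would leave boron a moderately weak Lewis acid, and that this would push the barrier up. The forecaster thought that the difluoromethyl group would make C5 quite electrophilic and would bring the barrier down. The forecaster concluded that the barrier from the complex would come from a balance of these two effects. The forecaster argued that C3-C5 would change before C9-B8, because the boron-oxygen coordination and the attack on the carbonyl should develop first. The forecaster judged that the transition state would come roughly midway and would be central. The forecaster pictured a path that would run in one stage through one transition state.

Now we turn to the calculation. For all that comes, barriers are counted from the complex of the two partners; unless something else is named they are given in electronic energy, in the gas phase, at B3LYP-D3(BJ)/def2-SVP. Likewise, the bond orders are of Wiberg's kind, in the IAO basis and the charges are IAO charges. In the optimised structure of the transition state, the reacting atoms form a ring of six atoms, a chair.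

Let us walk from the reactant end and keep our eyes on C3-C5, B8-O6 and C9-B8. 26% into the stretch of the path in which the bonds change, the electronic energy at B3LYP-D3(BJ)/def2-SVP in the gas phase stands at 7.7 kcal/mol above the complex of the two partners; C3-C5 is 2.50 Å long (bond order 0.14), B8-O6 is 1.88 Å long (0.35), C9-B8 is 1.64 Å long (0.84).

Where does the transition state lie? The transition state comes at 38% of the stretch of the path in which the bonds change. The blind forecast that the transition state would be central does not hold: judged by how far the bond changes have come, the transition state is early.

How high is it? The calculation gives an 8.9 kcal/mol barrier in electronic energy above the complex of the two partners at B3LYP-D3(BJ)/def2-SVP in the gas phase. Beside it we write a 12.4 kcal/mol barrier in electronic energy above the complex of the two partners at ωB97M-V/def2-TZVP//B3LYP-D3(BJ)/def2-SVP in the gas phase. On the height of the climb, the blind forecast of 13.0 kcal/mol for the barrier in electronic energy above the complex of the two partners at B3LYP-D3(BJ)/def2-SVP in the gas phase lies 4.1 kcal/mol over the calculated value.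

Do the bonds change together or one after the other? Along the path B8-O6 changes before C9-B8. For the pair C3-C5 and C9-B8, the blind forecast that C3-C5 would change before C9-B8 along the path stays open: the calculation does not settle it. The forecast that the path would run in one stage holds: the path runs in one stage.

We go on to the other side of the saddle point and look again at the same three bonds, C3-C5, B8-O6 and C9-B8. 49% into the stretch of the path in which the bonds change, the electronic energy at B3LYP-D3(BJ)/def2-SVP in the gas phase stands at 7.9 kcal/mol above the complex of the two partners; C3-C5 is 2.21 Å long (bond order 0.38), B8-O6 is 1.57 Å long (0.69), C9-B8 is 1.76 Å long (0.63). At 49% of that stretch the path is not yet at its end: the energy there lies 45.1 kcal/mol above the minimum at the product end of the path. The step carries a reaction energy of -37.2 kcal/mol in electronic energy between the minima at the two ends of the path at B3LYP-D3(BJ)/def2-SVP in the gas phase.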